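How high is the barrier of this azide and cyano step in two kinds of calculation, and what do I allow for on a next step of its class?

Let us begin with the groups on the reacting atoms, as the drawing has them: `Clc1ccc([N:1]=[N+:4]=[N-:7])cc1.CCN(C)[C:9]#[N:5]>>CCN(C)[c:9]1[n:1](-c2ccc(Cl)cc2)[n:4][n:7][n:5]1`.

The step drawn here, read from left to right, is a 1,3-dipolar cycloaddition of an organic azide to a cyano group.

The azide `[N-:7]=[N+:4]=[N:1]c1ccc(Cl)cc1` is a chain of three nitrogens, N1, N4 and N7. N1 carries a benzene ring, and that ring has a chlorine para to N1. N4 bears the formal positive charge, and N7, the free end of the chain, bears the formal negative charge. N1-N4 and N4-N7 are drawn as double bonds. The partner `CCN(C)[C:9]#[N:5]` has a cyano group: C9 is its carbon, and C9-N5 is drawn as a triple bond to the terminal nitrogen N5. On its other side C9 carries an amino nitrogen, and that nitrogen bears one ethyl and one methyl group.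

Two bonds form: N1-C9 joins the substituted end of the azide to the cyano carbon, and N7-N5 joins the free end of the azide to the cyano nitrogen. The product `CCN(C)[c:9]1[n:5][n:7][n:4][n:1]1-c1ccc(Cl)cc1` has a new five-membered ring of four nitrogens and one carbon, and it carries no formal charges. In that ring, N1 bears the chlorophenyl group and C9, standing between N1 and N5, bears the amino nitrogen.

Counted from the separated molecules: electronic energies, gas phase, geometries from B3LYP-D3(BJ)/def2-SVP throughout. The barrier of this step: 20.8 kcal/mol at B3LYP-D3(BJ)/def2-SVP; 25.1 kcal/mol at B3LYP-D3(BJ)/def2-TZVP; the move, +4.3 kcal/mol. Eight of ten of the 31 steps of its class computed alike show a move between +4.5 kcal/mol and +7.5 kcal/mol, with a median of +5.4 kcal/mol: this step lies under the lower end of that span. The B3LYP-D3(BJ)/def2-TZVP barrier of a next step computed alike is estimated from its B3LYP-D3(BJ)/def2-SVP barrier by adding the class's median, and 2.1 kcal/mol is the allowance: of the steps counted, eight of ten or more bear that out. By themselves this step's two barriers differ by 4.3 kcal/mol; adding the median gives 26.2 kcal/mol and leaves 1.1 kcal/mol: within the allowance; the allowance is the greater distance from the median to an end of the span, so a step past the end nearer the median may still lie within it. The 31 steps counted do not include this step.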